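`COC(=O)[c:6]1c(=O)o[cH:9][cH:2][cH:8]1.C/[CH:5]=[CH:7]/C=O`

This case begins with what the drawn structures show around the reacting atoms. The first partner is a six-membered ring with one ring oxygen and one ring carbonyl group. In that ring, C6 carries the methyl ester group and is bonded to the ring carbonyl carbon. C9 carries a hydrogen and is bonded to the ring oxygen, and C8 and C2 link the two. In the second partner, C5 carries a methyl group, C7 carries the aldehyde group, and a double bond joins them. The reaction as drawn is `COC(=O)[c:6]1c(=O)o[cH:9][cH:2][cH:8]1.C/[CH:5]=[CH:7]/C=O>>COC(=O)[C@@:6]12C(=O)O[C@@H:9]([CH:2]=[CH:8]1)[C@H:5](C)[C@H:7]2C=O`. As drawn, from left to right, this step is a Diels-Alder reaction of a 2-pyrone with an alkene. Two bonds form, C6-C7 and C9-C5. In the ring, C6-C8 and C2-C9 drop to single bonds and C8-C2 rises to a double bond, while C7-C5 drops to a single bond. In the drawn product, C6 is bonded to four carbons.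

From these structures alone, the forecaster reasoned that two electron-poor partners would match poorly, and that this mismatch would cost energy at the barrier. It argued, mistakenly, that the ring oxygen would push electron density onto C9, when that oxygen's π donation in fact enriches C2 and C6; it also argued that C5 would be the most electrophilic site of the alkene. The C6-C7 bond would join two carbons that each bear a carbonyl substituent, and it would create a quaternary centre. The forecaster reasoned that C9-C5 should develop first and that C6-C7 should close afterward. The forecaster concluded that no charge-separated or radical species would be stabilised well enough to give an intermediate, and that the path would run through a single transition state in one stage. The loss of conjugation in the ring and the poor match of the partners should place the transition state centrally on the path.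

Throughout, barriers are counted from the complex of the two partners; unless something else is named they are given in electronic energy, in the gas phase, at B3LYP-D3(BJ)/def2-SVP. By bond order is meant the Wiberg bond order in the IAO basis, by charge the IAO charge. The atoms to watch on the climb are the pairs C9 and C5, and C6 and C7. 25% into the stretch of the path in which the bonds change, the electronic energy at B3LYP-D3(BJ)/def2-SVP in the gas phase stands at 19.4 kcal/mol above the complex of the two partners; C6-C7 is 2.58 Å long (bond order 0.11), C9-C5 is 2.26 Å long (0.22).

Where does the transition state lie? The transition state comes at 42% of the stretch of the path in which the bonds change. The blind forecast that the transition state would be central does not hold: judged by how far the bond changes have come at the transition state, 39% on average (under 40% early, over 60% late), the transition state is early; the per cent of the stretch says where it lies on the way, which is another measure.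

How high is the saddle point? The calculation gives a 25.0 kcal/mol barrier in electronic energy above the complex of the two partners at ωB97M-V/def2-TZVP//B3LYP-D3(BJ)/def2-SVP in the gas phase. Beside it stands a 23.7 kcal/mol barrier in electronic energy above the complex of the two partners at B3LYP-D3(BJ)/def2-SVP in the gas phase. The blind forecast of 22.0 kcal/mol for the barrier in electronic energy above the complex of the two partners at B3LYP-D3(BJ)/def2-SVP in the gas phase was 1.7 kcal/mol too low, which counts as a hit.

Do the two new bonds change together or one after the other? The blind forecast that C9-C5 would change before C6-C7 along the path holds: along the path C9-C5 changes before C6-C7. In the computed profile, C9-C5 is half changed at 41% of the stretch of the path in which the bonds change, and C6-C7 is half changed at 61% of that stretch. At the transition state, C6-C7 is less advanced than C9-C5. On the number of stages, the blind forecast that the path would run in one stage holds: along the path the bonds change in one stage.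

The new bonds C6-C7 and C9-C5 are the ones to read once more. 98% into the stretch of the path in which the bonds change, the electronic energy at B3LYP-D3(BJ)/def2-SVP in the gas phase stands at 2.0 kcal/mol below the complex of the two partners; C6-C7 is 1.73 Å long (bond order 0.83), C9-C5 is 1.55 Å long (0.95). At 98% of that stretch the path is not yet at its end: the energy there lies 8.8 kcal/mol above the minimum at the product end of the path. The step comes with a reaction energy in electronic energy between the minima at the two ends of the path at B3LYP-D3(BJ)/def2-SVP in the gas phase that comes to -10.8 kcal/mol. With the geometries unchanged, a better level, ωB97M-V/def2-TZVP, gives this step a reaction energy of -20.2 kcal/mol.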